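A: Here is the structure: `[NH:2]([c:4]1[c:1](ccc(c1)NS(c1c(F)c(F)c(F)c(F)c1F)(=O)=O)[O:7]C)[C:5](=[O:3])[C@@H](NC(=O)C)C`. Walk it with me from the fluorinated end.

B: That end is a benzene ring with fluorine on every free position. It joins a sulfonyl group, and the sulfur carries a nitrogen bearing hydrogen, which leads on to another benzene ring.

A: What does that ring hold?

B: A methoxy group sits at C1, attached through O7. The sulfonyl-bearing nitrogen sits para to C1. At C4, the ring neighbour of C1, we reach N2.

A: And from N2?

B: N2 carries H2 and joins the carbonyl carbon C5, which holds O3. Beyond C5 the chain runs to a stereogenic carbon bearing a methyl group and an acetylated amino group.

A: What happens here is a turn about the carbon-nitrogen bond in an N-aryl amide.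

B: The turning bond is C5-N2, with the aryl ring and H2 on N2 swinging past O3, and the methoxy group sitting beside H2.

A: Energies and geometries were obtained with a neural network potential, OrbMol v2.

B: Which atom stands beside O3 along the way?

A: The side of O3 is held by C4 in the form it leaves and by H2 in the form it reaches. At the saddle point C4 and H2 straddle the carbonyl plane and lean toward O3.

B: What do the angles read?

A: The dihedral angle O3-C5-N2-H2 reads 73° in the transition state, against about -175° in the form it leaves and about 5° in the form it reaches. In the form it leaves the dihedral angle O3-C5-N2-C4 is about -10°, at the saddle point -61°, in the form it reaches about -165°.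

B: And the turning bond itself, with its carbonyl?

A: C5-N2 runs from 1.36 Å through 1.44 Å in the transition state to 1.36 Å. At the saddle point C5-O3 stands at 1.20 Å; it is 1.22 Å in the form it leaves and 1.22 Å in the form it reaches.

B: Does N2 keep its shape?

A: The total of the bond angles around N2 goes from 358° in the form it leaves to about 345° in the transition state and to 359° in the form it reaches.

B: What becomes of H2 and the methoxy oxygen?

A: The contact H2···O7 is 2.1 Å in the form it leaves, 2.2 Å in the transition structure and 3.0 Å in the form it reaches.

B: Does the ring stay still during all this?

A: The group joined through C4-N2 turns as well. The departure from flat about C4-N2 moves from about 10° in the form it leaves to about 20° in the transition state and to about 65° in the form it reaches.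

B: The potential approximates ωB97M-V in def2-TZVPD.

A: What do the energies say, then?

B: Gas-phase electronic energy is meant, counted from the starting minimum. The path crosses a saddle point 15.1 kcal/mol above the start.

A: The barrier comes from a single initial conformer.

B: The second minimum sits 5.9 kcal/mol above the first. That form then faces a return barrier of 9.2 kcal/mol.

A: Only one of the two paths over the top was computed.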